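I start with what the forecaster could see. It could see structures. It could see which atoms are joined and which groups sit on them. It could see no computed number: no energy, no length, no bond order. So I begin from the same drawing.

The step as drawn is `C1CC1[N+:6](=[CH2:5])[O-:9].C/[CH:7]=[CH:1]/[N+](=O)[O-]>>C[C@H:7]1[CH2:5][N:6](C2CC2)[O:9][C@@H:1]1[N+](=O)[O-]`. The step drawn here, read from left to right, is a 1,3-dipolar cycloaddition of a nitrone to an alkene. Partner A is `[CH2:5]=[N+:6]([O-:9])C1CC1`, which bears C5, N6 and O9, and partner B is `C/[CH:7]=[CH:1]/[N+](=O)[O-]`, which bears C1 and C7.

I read partner A. C5 is a methylene end, double-bonded to N6. N6 bears the cyclopropyl group and the formal positive charge. O9 bears the formal negative charge. I read partner B. C7 bears a methyl group and C1 bears a nitro group, with a double bond between them. Two bonds form: C5-C7 and O9-C1. C5-N6 and C7-C1 drop to single bonds. C5, N6, O9, C1 and C7 close into a five-membered ring. That much is simply the drawing, and I commit to it.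

Now the forecast, in brief. The forecaster reasoned that the nitro group on C1 would pull electron density out of the alkene. That should make C7 the electron-poor end for C5 to attack, but here the forecaster mistook C5 for the nucleophilic end, which in a nitrone is the oxygen. The forecaster expected C5-C7 to be clearly shorter than O9-C1 at the transition state. By the same mistake about the nitrone, it thought the oxygen would be the less nucleophilic end toward C1. The forecaster concluded that O9-C1 would still be long while C5-C7 was only partly formed. The forecaster judged that the transition state would be central. For the barrier, the forecaster reasoned that a strongly activated alkene would ease the climb. It reasoned that joining two molecules would cost freedom of motion and add a penalty to the free energy.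

Now the calculation. It locates a saddle point with a single imaginary frequency of 467i cm-1. Does the path pause anywhere? The path has a single stage.

I take C5-C7. The optimised structure has C5-C7 at 1.97 Å at the transition state. The forecast of 2.15 Å for C5-C7 came out 0.18 Å too long. At the other terminus of the path I find C5-C7 at 1.54 Å at the product end of the path.

Next, the oxygen end. The computed geometry places O9-C1 at 2.30 Å at the transition state. The forecast of 2.45 Å for O9-C1 came out 0.15 Å too long, which counts as a hit. The ring, once closed, has O9-C1 at 1.37 Å at the product end of the path.

How far have the bonds come? The bond orders are of Wiberg's kind, in the IAO basis and the charges are IAO charges, at B3LYP-D3(BJ)/def2-SVP. The saddle point carries C5-C7 with a bond order of 0.51 at the transition state and O9-C1 with a bond order of 0.26. The old frame shows C5-N6 with a bond order of 1.28, C7-C1 with a bond order of 1.40 and N6-O9 with a bond order of 1.30. C5-C7 has made 51% of its change in bond order, and O9-C1 has made 23% of its change in bond order. On average the two forming bonds stand at 37% of their change in bond order. The blind forecast that the transition state would be central does not hold: the transition state is early.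

Now the orbitals. The gap from the HOMO of partner A to the LUMO of partner B at B3LYP-D3(BJ)/def2-SVP, 3.7 eV, is smaller than the gap from the HOMO of partner B to the LUMO of partner A at B3LYP-D3(BJ)/def2-SVP, 7.2 eV.

Energies come next. The level is ωB97M-V/def2-TZVP//B3LYP-D3(BJ)/def2-SVP in the gas phase, the energies are given in free energy (harmonic, 1 M) and a barrier is counted from the separated molecules, unless something else is named. I begin with the two ends of the step. Between them lies a -22.3 kcal/mol reaction energy at ωB97M-V/def2-TZVP//B3LYP-D3(BJ)/def2-SVP in the gas phase, in free energy (harmonic, 1 M), between the separate, relaxed molecules of the two sides.

What does it cost to bend the partners into shape? The electronic distortion energy of partner A at B3LYP-D3(BJ)/def2-SVP in the gas phase, 12.4 kcal/mol, and that of partner B, 12.7 kcal/mol, are about the same. I write out the balance. The 12.4 kcal/mol of electronic energy to distort partner A, the 12.7 kcal/mol of electronic energy to distort partner B and the electronic interaction energy of -22.0 kcal/mol between them add up to the barrier of 3.1 kcal/mol in electronic energy above the separated molecules at B3LYP-D3(BJ)/def2-SVP in the gas phase.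

One number remains, the climb itself. The calculation arrives at a 22.7 kcal/mol barrier at ωB97M-V/def2-TZVP//B3LYP-D3(BJ)/def2-SVP in the gas phase, in free energy (harmonic, 1 M), above the separated molecules. The blind forecast of 22.0 kcal/mol for the barrier in free energy (harmonic, 1 M) above the separated molecules at ωB97M-V/def2-TZVP//B3LYP-D3(BJ)/def2-SVP in the gas phase came out 0.7 kcal/mol too low, which counts as a hit.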